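In `N/[CH:3]=[CH:5]\N[CH:1]=[C:4]=O>>N[C@@H:3]1[C:4](=O)[C@@H:1]2N[C@@H:5]21` the bonds to make are C1-C5 and C3-C4, and the bonds to take down to single are C1-C4 and C5-C3. The class of this step gathers steps that start from one molecule, drawn from a public data set and recomputed alike, in each of which, as here, two carbon-carbon bonds form and two carbon-carbon double bonds become single bonds. Membership goes by the changing bonds and by which of them share an atom, not by what else the molecule bears; the largest member has 9 non-hydrogen atoms. The starting molecule is one open chain with no ring in it. At one end stands a ketene: C4 carries the oxygen by a double bond, has no hydrogen, and is doubly bonded to C1. C1 bears one hydrogen and a secondary amine nitrogen. That nitrogen, with its own hydrogen, links C1 to C5. C5 bears one hydrogen and is doubly bonded to C3. C3 bears one hydrogen and a primary amino group at the other end of the chain. As drawn, the two nitrogens on C5 and C3 stand on the same side of that double bond. The product holds two rings. C1, C4, C3 and C5 make a cyclobutanone with C4 as its carbonyl carbon. The new bond C1-C5 also closes a three-membered ring with the linking nitrogen, an aziridine fused to the cyclobutanone along C1-C5. C1 and C5 each now bear one hydrogen, that ring nitrogen and two ring carbons, and C3 bears one hydrogen, the amino group, C4 and C5. Gas phase, electronic energies, barriers from the minimum at the reactant end of the path; the geometries come from B3LYP-D3(BJ)/def2-SVP. The barrier of this step: 36.4 kcal/mol at M06-2X/def2-TZVP; 35.4 kcal/mol at ωB97M-V/def2-TZVP; the move, -1.0 kcal/mol. Of its class 53 steps are computed alike: for them that move has a median of -0.8 kcal/mol, and eight of ten lie between -2.1 kcal/mol and +1.3 kcal/mol: this step lies inside that span. The class moves by -0.8 kcal/mol in the median, by less than its allowance; on a single step the median may help or not; for a next step computed alike expect the barrier at ωB97M-V/def2-TZVP within 2.1 kcal/mol of its barrier at M06-2X/def2-TZVP plus the class's median: it held in eight of ten or more of these steps. This step's own barriers, 36.4 kcal/mol at M06-2X/def2-TZVP and 35.4 kcal/mol at ωB97M-V/def2-TZVP, differ by 1.0 kcal/mol; the sum with the median, 35.6 kcal/mol, is 0.2 kcal/mol off, within the allowance. This step is one of the 53 steps counted.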